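Let us start at the reactant end, with every bond still as drawn. The molecule on the board is `C=[C:9](N)/[C:7](=[CH:1]/C(N)=O)[NH2:2]`. We read it from left to right. C9 carries a terminal methylene group and an amino group, and it is bonded to C7. C7 bears the amino nitrogen N2 and is drawn with a double bond to C1. C1 carries one hydrogen and the primary amide group. That gives a chain C9, C7, C1, with C7 in the middle.

Now the product, `C=[C:9](N)[CH:1](C(N)=O)[C-:7]=[NH2+:2]`. Here C9, with its methylene and amino groups still attached, sits on C1. C1 keeps its hydrogen and its amide group. C7 is left with two neighbours, C1 and N2, and it is drawn with a formal negative charge, while N2 is drawn with a formal positive charge.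

Written as a whole, the step is `C=[C:9](N)/[C:7](=[CH:1]/C(N)=O)[NH2:2]>>C=[C:9](N)[CH:1](C(N)=O)[C-:7]=[NH2+:2]`. We list what the drawing demands. C9-C1 forms. C7-C9 breaks. C7-C1 drops to a single bond. C7-N2 rises to a double bond. The whole aminovinyl group on C9 moves from C7 to the neighbouring carbon. C9, C7 and C1 are the three atoms that make up the ring at the saddle point, and N2 stands outside that ring.

What do we want to know? Where along the path does the transition state lie? How long are C9-C1 and C7-C9 at the points we stop at, and what are their bond orders there? How high is the climb?

Two conventions go on the board ahead of any value. One concerns the bonds: by bond order is meant the Wiberg bond order in the IAO basis. The other concerns the energies: what follows is electronic energy at B3LYP-D3(BJ)/def2-SVP in the gas phase wherever nothing else is named, with each barrier counted from the minimum at the reactant end of the path.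

We now walk the path from the reactant side and stop close to the start of the stretch. There we look at the distance between C9 and C1 and at the bond that holds C9 to C7. In the calculation, 4% into the stretch of the path in which the bonds change, the electronic energy at B3LYP-D3(BJ)/def2-SVP in the gas phase stands at 56.1 kcal/mol above the minimum at the reactant end of the path; C9-C1 is 2.20 Å long (bond order 0.06), C7-C9 is 1.55 Å long (0.96).

Next we ask for the top of the path. On the same scale, the transition state comes at 51% of the stretch of the path in which the bonds change. As to its character, judged by how far the bond changes have come, the transition state is central. On the shape of the profile, the path has a single stage.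

How does each of the two carbon-carbon bonds pass its midpoint? For the new bond, C9-C1 is half changed at 48% of the stretch of the path in which the bonds change. For the old one, C7-C9 is half changed at 55% of that stretch.

Beyond the top we stop once again, on the product side, and look at the same two distances in the three-atom ring. At this stop, 73% into the stretch of the path in which the bonds change, the electronic energy at B3LYP-D3(BJ)/def2-SVP in the gas phase stands at 75.9 kcal/mol above the minimum at the reactant end of the path; C9-C1 is 1.68 Å long (bond order 0.77), C7-C9 is 1.94 Å long (0.28).

That leaves the height of the climb. The path itself has a barrier in electronic energy above the minimum at the reactant end of the path at B3LYP-D3(BJ)/def2-SVP in the gas phase that comes to 83.0 kcal/mol. A single-point energy on the same geometries yields a barrier in electronic energy above the minimum at the reactant end of the path at ωB97M-V/def2-TZVP//B3LYP-D3(BJ)/def2-SVP in the gas phase that comes to 81.6 kcal/mol.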